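The bonds that have to be made and broken are named by the atom labels of the reaction `C[CH2:1][C:3](=O)[CH:4]=[N+:7]=[N-:9]>>C[CH2:1][CH:4]=[C:3]=O.[N:7]#[N:9]`. The step drawn here, read from left to right, is a Wolff rearrangement. One bond forms, C1-C4, and two bonds break, C1-C3 and C4-N7. Two other bonds change their order as drawn: C3-C4 rises to a double bond, and N7-N9 rises to a triple bond.

The reactant `C[CH2:1][C:3](=O)[CH:4]=[N+:7]=[N-:9]` is a diazo ketone, an open chain of four carbons that ends in two nitrogens. The chain begins with a methyl carbon that has no label and takes part in none of the listed bond changes. Next stands C1, a methylene carbon with two hydrogens. C1 is bonded to the methyl carbon and to C3, the carbonyl carbon. C3 bears the carbonyl oxygen and has single bonds to C1 and to C4. C4 bears one hydrogen and has a double bond to N7. N7 carries the formal positive charge and has a double bond to the terminal atom N9, which carries the formal negative charge. These two formal charges belong to the diazo group, and the molecule as a whole is neutral. The three carbons C1, C3 and C4 and the two nitrogens are the reacting atoms, and C3 stands between C1 and C4 in the chain.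

One reactant molecule gives two product molecules. In the ketene `C[CH2:1][CH:4]=[C:3]=O`, the new bond C1-C4 places the ethyl group on C4, which keeps its hydrogen, and C3 has double bonds to C4 and to the oxygen. N7 and N9 make up dinitrogen, `N#N`, a neutral molecule with a triple bond and with formal charges on neither atom.

B3LYP-D3(BJ)/def2-SVP for energies, geometries and harmonic frequencies alike, an ideal gas at 298.15 K and 1 atm; in this class one molecule passes through the saddle point, and barriers count from the reactant at its lowest located minimum. A Gibbs free energy of activation adds to the electronic barrier the changes in zero-point energy, thermal enthalpy and, times minus the temperature, entropy. A correction of -4.7 kcal/mol leads from 44.5 kcal/mol in electronic energy to 39.8 kcal/mol in free energy. One molecule keeps its translation and nearly all its rotation: the entropy term alone comes to -1.8 kcal/mol. Four in five of 104 counted reactions of the class show a correction from -5.6 kcal/mol to -3.6 kcal/mol, median -4.9 kcal/mol; here it lies inside that range. What to try on a further reaction of the class: take off 4.9 kcal/mol, allow a margin of 1.3 kcal/mol; at least four cases in five stayed inside that. Here: 39.6 kcal/mol with the median correction, 39.8 kcal/mol by the calculation: 0.2 kcal/mol apart, inside the margin.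

How often such an estimate holds was counted on some computed cases of the class; for further cases it may hold less often.

With the geometries unchanged, a better level, ωB97M-V/def2-TZVP, gives this step an electronic barrier of 34.1 kcal/mol.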